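`N#CC/[CH:3]=[CH:7]/[CH2:1][O:2][CH:5]=[CH2:9]>>N#CC[C@@H:3]([CH2:9][CH:5]=[O:2])[CH:7]=[CH2:1]`

`CC(C)O/[CH:3]=[CH:7]/[CH2:1][O:2][CH:5]=[CH2:9]>>CC(C)O[C@H:3]([CH2:9][CH:5]=[O:2])[CH:7]=[CH2:1]`

Each of the two reactions drawn here, read from left to right, is a Claisen-type [3,3]-sigmatropic rearrangement of an allyl vinyl or allyl aryl ether, sulfide or amine.

Single change between the two: the group on C3. The cyanomethyl member has a cyanomethyl group there, a methylene carrying a cyano group, and it is attached to C3 through that methylene carbon. The isopropoxy member has an isopropoxy group there, attached to C3 through its oxygen. Each molecule is an open-chain ether. O2 links a vinyl unit, C5 and C9, with C9 as the methylene end, to an allyl unit running C1, C7, C3, with the double bond between C7 and C3.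

For both reactions: C9-C3 forms and O2-C1 breaks. C5-O2 rises to a double bond, C1-C7 rises to a double bond, C9-C5 drops to a single bond and C7-C3 drops to a single bond. Note for later: the changed group sits directly on C3, an atom of the new bond. Each product is an open-chain aldehyde, with C5 as the aldehyde carbon. In each, C3 is a drawn stereocentre bearing a hydrogen, the changed group, the C9 methylene and a vinyl group made of C7 and C1.

The numbers compared are electronic energies in the gas phase; the two barriers have the same kind of zero: the reactant at its lowest located minimum; the energies at both levels rest on the geometries optimised at B3LYP-D3(BJ)/def2-SVP; two barriers that lie 1.0 kcal/mol or less apart count as too close to call.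

The cyanomethyl member's barrier stands at 35.6 kcal/mol and the isopropoxy member's at 34.6 kcal/mol at M06-2X/def2-TZVP: 1.0 kcal/mol apart, and so too close to call.

For the cyanomethyl member the barrier at ωB97M-V/def2-TZVP is 34.5 kcal/mol, for the isopropoxy member it is 33.2 kcal/mol, a gap of 1.3 kcal/mol with the isopropoxy member as the lower.

The barriers move by -1.1 kcal/mol for the cyanomethyl member and by -1.4 kcal/mol for the isopropoxy member between M06-2X/def2-TZVP and ωB97M-V/def2-TZVP; taken as the isopropoxy member's barrier less the cyanomethyl member's, the gap is -1.0 kcal/mol at M06-2X/def2-TZVP and -1.3 kcal/mol at ωB97M-V/def2-TZVP, a move of 0.3 kcal/mol.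

Among 1,459 counted pairs that 1,490 reactions of the class form, the sizes of the moves have these medians: 1.2 kcal/mol for a barrier, 0.2 kcal/mol for a gap; for eight of ten gaps the move is 0.4 kcal/mol or less; where the gap is called at M06-2X/def2-TZVP, in 820 pairs, the order holds at ωB97M-V/def2-TZVP in 753, turns in none and is too close to call in 67; this pair is among those counted.

If a further pair of this class is in question, carry the gap over from M06-2X/def2-TZVP to ωB97M-V/def2-TZVP unchanged and allow 0.4 kcal/mol, which covers eight cases of ten; the barriers themselves move at least twice as far: 1.2 kcal/mol in the median against 0.2 kcal/mol; the 0.4 kcal/mol comes from the spread of the gaps' moves and says nothing of the error of either level.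

Here the gap moves by 0.3 kcal/mol, which is within the allowance of 0.4 kcal/mol; and an order that cannot be called at M06-2X/def2-TZVP is called at ωB97M-V/def2-TZVP: the lower barrier is the isopropoxy member's.

How often such an estimate holds was counted on some computed cases of the class; for further cases it may hold less often.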